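I have this step, `COc1ccc(-c2ccc[c:3]([N:9]=[N+:8]=[N-:4])[n:2]2)cc1>>COc1ccc(-c2ccc[c:3]3[n:9][n:8][n:4][n:2]23)cc1`, and I cannot see what happens along it: could you walk me through it?

Gladly, and we will take it slowly, beginning with what the drawing itself tells us. On the left stands a six-membered ring with one ring nitrogen, N2. One neighbour of N2 is C3, and C3 carries the azide group. Take that chain atom by atom: N9 is bonded to C3, N8 stands in the middle with a formal plus charge, and N4 stands at the free end with a formal minus charge. The other neighbour of N2 is a ring carbon that bears a phenyl ring, and that phenyl ring has a methoxy group opposite its link.

Now look at the right-hand side. The product holds a five-membered ring fused to the six-membered ring. Its atoms are C3, N9, N8, N4 and N2. N2 had two bonded partners on the left and has three on the right: C3, the carbon with the phenyl ring, and N4.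

As drawn, from left to right, this step is an azide-tetrazole ring closure.

One bond forms, N2-N4, and no bond breaks as drawn. The calculation also has two bonds changing in order, C3-N9 going up and N8-N4 going down.

What does the drawing leave open? Where on the path does the transition state lie? Does the path pass through an intermediate? How high is the climb, and how do the two ends compare in energy?

Two conventions come before we walk along the path. Energies are given in electronic energy at B3LYP-D3(BJ)/def2-SVP in the gas phase, unless something else is named, and a barrier is counted from the minimum at the reactant end of the path. Bond orders are Wiberg bond orders in the IAO basis.

The pair to watch along the way is N4 and N2, the two atoms of the new bond. At 4% of the stretch of the path in which the bonds change the electronic energy at B3LYP-D3(BJ)/def2-SVP in the gas phase is 14.2 kcal/mol above the minimum at the reactant end of the path, with N2-N4 at 2.44 Å (bond order 0.10).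

Now go on to the same pair further along the stretch. At 50% of that stretch the energy is 20.3 kcal/mol, with N2-N4 at 1.96 Å (bond order 0.48).

At 50% of that stretch the path is not yet at its end: the energy there lies 17.9 kcal/mol above the minimum at the product end of the path. The step has a reaction energy of 2.4 kcal/mol in electronic energy between the minima at the two ends of the path at B3LYP-D3(BJ)/def2-SVP in the gas phase.

Where, then, is the transition state? The transition state lies at 48% of the stretch of the path in which the bonds change. And at what place on the stretch is N2-N4 half changed? N2-N4 is half changed at 60% of that stretch. How does the position of the saddle point read against the bond changes? Judged by how far the bond changes have come, the transition state is early.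

Is there an intermediate on the way? The path runs in one stage.

That leaves the height of the climb, the last of your open points. The climb comes out as a barrier in electronic energy above the minimum at the reactant end of the path at B3LYP-D3(BJ)/def2-SVP in the gas phase that comes to 20.3 kcal/mol. Right beside it stands a barrier in electronic energy above the minimum at the reactant end of the path at ωB97M-V/def2-TZVP//B3LYP-D3(BJ)/def2-SVP in the gas phase that comes to 19.6 kcal/mol. B3LYP-D3(BJ)/def2-SVP puts this step's reaction energy too high: on the same geometries ωB97M-V/def2-TZVP gives -3.4 kcal/mol. In electronic energy the step is therefore downhill, not uphill.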